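`Cl[C:2]#[N+:8][N-:7]c1ccccc1.FC(F)(F)[N:9]=[CH2:3]`

What does one group on N9 do to the barrier of this ring closure? Here is the step, drawn for the trifluoromethyl member: `Cl[C:2]#[N+:8][N-:7]c1ccccc1.FC(F)(F)[N:9]=[CH2:3]>>FC(F)(F)[N:9]1[C:2](Cl)=[N:8][N:7](c2ccccc2)[CH2:3]1`. The cyanomethyl member uses the same partner, `ClC#[N+][N-]c1ccccc1`, and brings `C=NCC#N` to it in place of the trifluoromethyl compound. Nothing else in the two reactions differs.

Read the drawing with me. C2 carries the chlorine, N7 carries the phenyl ring, and N8 stands between them. On the other partner, N9 and C3 are the two atoms of the double bond, with C3 a methylene end. Two bonds form, C2-N9 and N7-C3. N9-C3 drops to a single bond, C2-N8 drops to a double bond, and a ring of five atoms closes through C2, N8, N7, C3 and N9.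

Where does the change sit? Right on N9, an atom that gains a bond in this step. The varied group is attached directly to one of the reacting atoms.

So you have three things to ask. Does the barrier change, and in which direction? Do the two new bonds stand differently at the transition state? Does the step end at a different energy?

Take the barrier. The level is ωB97M-V/def2-TZVP//B3LYP-D3(BJ)/def2-SVP in the gas phase and the energies are given in electronic energy, unless something else is named; a barrier is counted from the separated molecules. In the calculation, from the trifluoromethyl member to the cyanomethyl member the barrier in electronic energy above the separated molecules at ωB97M-V/def2-TZVP//B3LYP-D3(BJ)/def2-SVP in the gas phase goes up by 2.5 kcal/mol, from 0.1 kcal/mol to 2.6 kcal/mol.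

Now look at each transition state. The bond orders are of Wiberg's kind, in the IAO basis, at B3LYP-D3(BJ)/def2-SVP. Where does your eye go? N9 carries the group, so the bond to ask about is C2-N9, and then N7-C3, the other new bond. How far has each come, and how evenly? Side by side, the two members are about the same in the mean share of their change in bond order that the two forming bonds have made, the share of its change in bond order that C2-N9 has made, the share of its change in bond order that N7-C3 has made and the synchronicity, all at the transition state. Inside the trifluoromethyl member, N7-C3 and C2-N9 are about equally far along at the transition state of the trifluoromethyl member. And where do the saddle points stand on the path? The transition state is early in both members.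

Now the end of the step. Each product holds the chlorine on C2 and the varied group on N9 of the new ring: `FC(F)(F)N1CN(c2ccccc2)N=C1Cl` for the trifluoromethyl member and `N#CCN1CN(c2ccccc2)N=C1Cl` for the cyanomethyl member. What energy does the step end at? The reaction energy in electronic energy between the separate, relaxed molecules of the two sides at ωB97M-V/def2-TZVP//B3LYP-D3(BJ)/def2-SVP in the gas phase for the trifluoromethyl member, -67.5 kcal/mol, is higher than that for the cyanomethyl member, -68.8 kcal/mol.

One more look at the barriers, this time with the method that optimised the geometries, where the barrier in electronic energy above the separated molecules at B3LYP-D3(BJ)/def2-SVP in the gas phase for the cyanomethyl member, -1.9 kcal/mol, is higher than that for the trifluoromethyl member, -3.4 kcal/mol.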